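In this case the forecaster could see the two structures, the bonds that change, the level, the medium and what was asked. It could see no number of the calculation: no length at any point of the path, no bond order, no charge and no energy. The step as drawn is `CCOc1ccc[n:3]c1.[CH3:8][Br:9]>>CCOc1ccc[n+:3]([CH3:8])c1.[Br-:9]`. The step drawn here, read from left to right, is a Menshutkin-type alkylation of an azine at nitrogen by an alkyl halide. Partner A is `CCOc1ccc[n:3]c1`, which bears N3, and partner B is `[CH3:8][Br:9]`, which bears C8 and Br9.

The ring of partner A has six atoms. Its ethoxy group stands meta to N3. Both ring carbons bonded to N3 carry hydrogen and nothing else. Partner B has a single carbon, C8, which bears three hydrogens and Br9. Neither partner carries a formal charge, whereas the drawn products carry a positive charge on N3 and a negative one on Br9. N3-C8 forms and C8-Br9 breaks. What the drawings leave open is the geometry of the saddle point between the two sides and the height of the climb to it.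

The forecaster pictured a backside displacement, with N3 attacking C8 and expelling bromide. It reasoned that the ethoxy group could not donate into the nitrogen lone pair from its meta position. The forecaster judged its inductive pull to be mildly withdrawing, and it inferred a nitrogen slightly less nucleophilic than in the parent ring. With nothing flanking N3, attack on the small methyl group should meet no obstacle. The forecaster argued that the polar medium would ease the separation of charge. Partner B was thought to be a good electrophile with a decent leaving group. The forecaster inferred a definite figure for the barrier above the complex from these points. The forecaster assumed a roughly symmetric trigonal-bipyramidal arrangement at C8. It reasoned that C8-Br9 would be stretched beyond its starting length, and that N3-C8 would still exceed its final length. It concluded that a nitrogen nucleophile of this strength and a good leaving group would give a central transition state.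

In the calculation the path runs in one stage, and its saddle point carries a single imaginary frequency of 460i cm-1. N3-C8 makes up 52% of the stretching of the two forming and breaking bonds in the imaginary mode, and C8-Br9 makes up 48% of the stretching of the two forming and breaking bonds in the imaginary mode. For the bond that forms, the optimised structures have N3-C8 measuring 1.48 Å at the product end of the path and N3-C8 measuring 2.17 Å at the transition state. The forecast of 2.05 Å for N3-C8 was 0.12 Å too short, which counts as a hit. The bond that breaks appears in the same geometries with C8-Br9 measuring 1.97 Å at the reactant end of the path and C8-Br9 measuring 2.38 Å at the transition state. The forecast of 2.45 Å for C8-Br9 was 0.07 Å too long, which counts as a hit.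

The look of the saddle point comes next. For this question, by bond order is meant the Wiberg bond order in the IAO basis, by charge the IAO charge, at B3LYP-D3(BJ)/ma-def2-SVP (with p functions on hydrogen). The computed structure has N3-C8 with a bond order of 0.32 at the transition state and C8-Br9 with a bond order of 0.57. N3-C8 has made 33% of its change in bond order, and C8-Br9 has made 43% of its change in bond order. On average the two forming and breaking bonds stand at 38% of their change in bond order. The blind forecast that the transition state would be central does not hold: the transition state is early.

On the atom that leaves, the calculation sets a charge of -0.12 e on Br9 at the reactant end of the path beside a charge of -0.56 e on Br9 at the transition state. On the attacking nitrogen it sets a charge of -0.32 e on N3 at the reactant end of the path beside a charge of -0.17 e on N3 at the transition state.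

Now the energies. Unless something else is named, an energy here is an electronic energy at ωB97M-V/def2-TZVP on geometries from B3LYP-D3(BJ)/ma-def2-SVP (with p functions on hydrogen) in a conductor-like polarizable continuum model of acetonitrile, and a barrier is counted from the complex of the two partners; the geometries were optimised in that medium too. Between the frontier orbitals of the two partners, the gap from the HOMO of partner B to the LUMO of partner A at B3LYP-D3(BJ)/ma-def2-SVP (with p functions on hydrogen), 6.7 eV, is larger than the gap from the HOMO of partner A to the LUMO of partner B at B3LYP-D3(BJ)/ma-def2-SVP (with p functions on hydrogen), 6.0 eV. What does it cost to distort each partner into its shape at the saddle point? The electronic distortion energy of partner A at B3LYP-D3(BJ)/ma-def2-SVP (with p functions on hydrogen) in a conductor-like polarizable continuum model of acetonitrile, 1.5 kcal/mol, is smaller than that of partner B, 16.9 kcal/mol. On the energy ledger of the saddle point, the 1.5 kcal/mol of electronic energy to distort partner A, the 16.9 kcal/mol of electronic energy to distort partner B and the electronic interaction energy of -7.8 kcal/mol between them add up to the barrier of 10.6 kcal/mol in electronic energy above the separated molecules at B3LYP-D3(BJ)/ma-def2-SVP (with p functions on hydrogen) in a conductor-like polarizable continuum model of acetonitrile. Between the two ends of the path, the calculation arrives at a reaction energy in electronic energy between the minima at the two ends of the path at ωB97M-V/def2-TZVP//B3LYP-D3(BJ)/ma-def2-SVP (with p functions on hydrogen) in a conductor-like polarizable continuum model of acetonitrile that comes to -18.4 kcal/mol. The reference point now returns to the complex of the two partners, where the calculation has a barrier in electronic energy above the complex of the two partners at ωB97M-V/def2-TZVP//B3LYP-D3(BJ)/ma-def2-SVP (with p functions on hydrogen) in a conductor-like polarizable continuum model of acetonitrile that comes to 17.3 kcal/mol. The blind forecast of 20.0 kcal/mol for the barrier in electronic energy above the complex of the two partners at ωB97M-V/def2-TZVP//B3LYP-D3(BJ)/ma-def2-SVP (with p functions on hydrogen) in a conductor-like polarizable continuum model of acetonitrile was 2.7 kcal/mol too high.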